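`O=[C:1]=[CH:8]Br.FC(F)(F)[CH:4]=[O:6]`

Let's begin with the bonds, class. C8-C4 forms and C1-O6 forms. C8-C1 drops to a single bond, and C4-O6 drops to a single bond. Look at what stays put: C1 keeps its doubly bonded oxygen, C8 keeps its bromine, and C4 keeps its trifluoromethyl group. Where do those changes lead you? From `O=C=CBr` and `O=CC(F)(F)F` to `O=C1O[C@@H](C(F)(F)F)[C@@H]1Br`, a four-membered ring.

Now two questions stay open. How high is the pass between the separated molecules and that ring? And when somebody says "the barrier", which number do they mean? Keep one thing in mind as we go: every figure today belongs to one and the same saddle point. The atoms stay where they are, and only the bookkeeping changes.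

You need the convention before any energy: the level is ωB97M-V/def2-TZVP//B3LYP-D3(BJ)/def2-SVP in the gas phase and the energies are given in electronic energy, unless something else is named; a barrier is counted from the separated molecules. Our starting figure is a barrier in electronic energy above the separated molecules at ωB97M-V/def2-TZVP//B3LYP-D3(BJ)/def2-SVP in the gas phase that comes to 16.8 kcal/mol.

What happens once you include the zero-point energy? Going from electronic energy to electronic energy with zero-point energy at B3LYP-D3(BJ)/def2-SVP in the gas phase raises the barrier, counted from the separated molecules, by 1.4 kcal/mol. The matching figure for this step is a barrier in electronic energy with zero-point energy above the separated molecules at ωB97M-V/def2-TZVP//B3LYP-D3(BJ)/def2-SVP in the gas phase that comes to 18.2 kcal/mol.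

Next on our list comes enthalpy. Going from electronic energy to enthalpy at B3LYP-D3(BJ)/def2-SVP in the gas phase moves the barrier, counted from the separated molecules, by 0.8 kcal/mol, which counts as about the same. You can then quote a barrier in enthalpy above the separated molecules at ωB97M-V/def2-TZVP//B3LYP-D3(BJ)/def2-SVP in the gas phase that comes to 17.6 kcal/mol.

And free energy? Going from electronic energy to free energy (harmonic, 1 atm) at B3LYP-D3(BJ)/def2-SVP in the gas phase raises the barrier, counted from the separated molecules, by 14.1 kcal/mol. For the pass itself, the calculation arrives at a barrier in free energy (harmonic, 1 atm) above the separated molecules at ωB97M-V/def2-TZVP//B3LYP-D3(BJ)/def2-SVP in the gas phase that comes to 30.9 kcal/mol.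

What about the soft vibrations? The treatment after Grimme places each vibration's entropy between that of a harmonic oscillator and that of a free rotor, the softer the vibration the closer to the rotor, while zero-point energy and enthalpy stay harmonic. Going from electronic energy to free energy (low modes after Grimme, 1 atm) at B3LYP-D3(BJ)/def2-SVP in the gas phase raises the barrier, counted from the separated molecules, by 14.8 kcal/mol. The step now carries a barrier in free energy (low modes after Grimme, 1 atm) above the separated molecules at ωB97M-V/def2-TZVP//B3LYP-D3(BJ)/def2-SVP in the gas phase that comes to 31.6 kcal/mol.

One item remains on our list, the standard state, and you can take it along both treatments of the vibrations. Going from electronic energy to free energy (harmonic, 1 M) at B3LYP-D3(BJ)/def2-SVP in the gas phase raises the barrier, counted from the separated molecules, by 12.2 kcal/mol. On the harmonic route you arrive at a barrier in free energy (harmonic, 1 M) above the separated molecules at ωB97M-V/def2-TZVP//B3LYP-D3(BJ)/def2-SVP in the gas phase that comes to 29.1 kcal/mol. Now take the other route. Going from electronic energy to free energy (low modes after Grimme, 1 M) at B3LYP-D3(BJ)/def2-SVP in the gas phase raises the barrier, counted from the separated molecules, by 12.9 kcal/mol. Your final entry is a barrier in free energy (low modes after Grimme, 1 M) above the separated molecules at ωB97M-V/def2-TZVP//B3LYP-D3(BJ)/def2-SVP in the gas phase that comes to 29.7 kcal/mol.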